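Notes to self on `CC1C[CH:9](C)[C:3](=O)[CH:7]=[C:5]1O>>CC1C[CH:9](C)[C:5]1(O)[CH:7]=[C:3]=O`. Start from what is drawn. The reactant `C[CH:9]1CC(C)[C:5](O)=[CH:7][C:3]1=O` is a six-membered carbon ring. C3 is the ketone carbon. C9, next to it, is a ring carbon that carries a methyl group and one hydrogen. On the other side of C3 sits C7, with one hydrogen, doubly bonded to C5, and C5 carries the hydroxyl group. In the product `CC1C[CH:9](C)[C:5]1(O)[CH:7]=[C:3]=O` the ring has four members, C5 keeps its hydroxyl group, and C7 and C3 hang outside the ring as a ketene unit.

Bond bookkeeping: C9-C5 forms, C9-C3 breaks. C3-C7 rises to a double bond, C5-C7 drops to a single bond. The reacting atoms C9, C3, C7 and C5 form a ring of four atoms at the transition state.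

What would one expect from the structures alone? The forecaster reasoned that nothing in the molecule is placed to assist the migrating carbon, so the barrier should be that of an unassisted shift with open-shell or charge-separated character. The forecaster judged the product much less stable than the reactant, and it reasoned that such a slope should push the transition state toward the product side. On the sequence, the forecaster expected C9-C3 to stretch ahead of C9-C5, since the carbonyl carbon could relax toward the linear ketene while C9 would still have to swing across to C5. The forecaster thought the partly detached C9 would have no resting geometry of its own, so the path should pass through a single saddle in one stage.

Now the computed path, from the reactant end. Conventions for these notes: unless something else is named, an energy here is an electronic energy at B3LYP-D3(BJ)/def2-SVP in the gas phase, and a barrier is counted from the minimum at the reactant end of the path; bond orders are Wiberg bond orders in the IAO basis and charges are IAO charges.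

Where do C9 and its two partners stand at the start of the stretch? In the calculation, at 2% of the stretch of the path in which the bonds change the electronic energy at B3LYP-D3(BJ)/def2-SVP in the gas phase is 42.5 kcal/mol above the minimum at the reactant end of the path, with C9-C5 at 2.43 Å (bond order 0.01), C9-C3 at 1.72 Å (0.85).

Next thing to look at is the middle of the stretch, with both distances from C9 side by side: at 50% of that stretch the energy is 81.5 kcal/mol, with C9-C5 at 2.21 Å (bond order 0.41), C9-C3 at 2.31 Å (0.28).

Where is the saddle point? By the calculation, the transition state comes at 49% of the stretch of the path in which the bonds change. On its position: the blind forecast that the transition state would be late does not hold: judged by how far the bond changes have come, the transition state is central.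

For the two sigma bonds I note the midpoints of their changes. C9-C3 reaches half of its change at 37% of the stretch of the path in which the bonds change, and C9-C5 reaches half of its change at 54% of that stretch. As to the sequence, the blind forecast that C9-C3 would change before C9-C5 along the path has the numbers leaning its way: they put C9-C3 ahead, though not by enough on every measure for a firm call. The forecast that the path would run in one stage holds: along the path the bonds change in one stage.

How high is the top? The path's own level has a barrier of 81.6 kcal/mol in electronic energy above the minimum at the reactant end of the path at B3LYP-D3(BJ)/def2-SVP in the gas phase. The single point on the same geometry yields a barrier of 84.3 kcal/mol in electronic energy above the minimum at the reactant end of the path at ωB97M-V/def2-TZVP//B3LYP-D3(BJ)/def2-SVP in the gas phase. For the height, the blind forecast of 55.0 kcal/mol for the barrier in electronic energy above the minimum at the reactant end of the path at B3LYP-D3(BJ)/def2-SVP in the gas phase lies 26.6 kcal/mol under the calculated value.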